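The forecaster could see the two drawn molecules, the list of bonds that change, and the name of the method. It could see no energy, no distance and no bond order. The reaction as drawn is `C1[CH:2]=[CH:4][CH:6]=[CH:5]1.CO/[CH:7]=[CH:8]/C#N>>CO[C@H:7]1[C@H:2]2C[C@H:5]([CH:6]=[CH:4]2)[C@@H:8]1C#N`. In the naming used from here on, partner A is `[CH:4]1=[CH:2]C[CH:5]=[CH:6]1`, which bears C2, C4, C5 and C6, and partner B is `CO/[CH:7]=[CH:8]/C#N`, which bears C7 and C8. Partner A is a ring of five carbon atoms with two double bonds and one methylene group. Partner B is an open chain in which C7 bears the methoxy group and C8 bears the cyano group, the two groups standing trans across the double bond. Two new bonds close the bicyclic product: C2-C7 forms and C5-C8 forms. Within partner A, C2-C4 drops to a single bond, C6-C5 drops to a single bond, and C4-C6 rises to a double bond. Within partner B, C7-C8 drops to a single bond. The six reacting atoms form a ring at the transition state, and the path treated here is the endo one.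

From these structures the forecaster reasoned toward four guesses. The forecaster thought that the cyano group would pull electron density from C7, the carbon beta to it. It reasoned that the end of partner A would therefore attack C7 more readily, so C2-C7 should be the shorter of the two forming bonds at the saddle point. The forecaster argued that the methoxy group on C7 would give density back and should keep the difference between the two lengths moderate. For the barrier, the forecaster assumed a nitrile-bearing alkene without the methoxy group as its reference. It reasoned that the methoxy group's donation should put the barrier of the present pair a little above that reference, once the cost of bringing two molecules together was counted. The forecaster judged that the reaction would release much energy and, mistakenly, that the substituents would polarise the double bond only weakly, when in fact the methoxy donor and the cyano acceptor reinforce each other and polarise that bond strongly. It concluded that the transition state should be early, with both forming bonds still long.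

The calculation begins with the geometry of the saddle point. The optimised structure has C2-C7 measuring 2.17 Å at the transition state. On this distance, the forecast of 2.20 Å for C2-C7 is 0.03 Å longer than the calculated value and counts as a hit. The other forming bond appears with C5-C8 measuring 2.24 Å. The forecast of 2.32 Å for C5-C8 is 0.08 Å longer than the calculated value and counts as a hit. At the far end of the path the product shows C2-C7 measuring 1.57 Å at the product end of the path and C5-C8 measuring 1.57 Å. The saddle point is characterised by a single imaginary frequency of 494i cm-1, and of the stretching of the two forming bonds in the imaginary mode, C2-C7 makes up 53%.

The frontier orbitals of the separate partners come next. Between them, the gap from the HOMO of partner B to the LUMO of partner A at B3LYP-D3(BJ)/def2-SVP, 6.2 eV, is larger than the gap from the HOMO of partner A to the LUMO of partner B at B3LYP-D3(BJ)/def2-SVP, 5.0 eV. The charges and bond orders need a definition: the bond orders are of Wiberg's kind, in the IAO basis and the charges are IAO charges, at B3LYP-D3(BJ)/def2-SVP. At the saddle point partner A has given up 0.10 e of charge at the transition state.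

The height of the barrier needs a convention: what follows is free energy (low modes after Grimme, 1 M) at ωB97M-V/def2-TZVP on geometries from B3LYP-D3(BJ)/def2-SVP in the gas phase wherever nothing else is named, with each barrier counted from the separated molecules. The electronic part can be split between the two partners, and the 18.9 kcal/mol of electronic energy to distort partner A, the 16.7 kcal/mol of electronic energy to distort partner B and the electronic interaction energy of -19.4 kcal/mol between them add up to the barrier of 16.2 kcal/mol in electronic energy above the separated molecules at B3LYP-D3(BJ)/def2-SVP in the gas phase. For the two costs of distortion, the electronic distortion energy of partner B at B3LYP-D3(BJ)/def2-SVP in the gas phase, 16.7 kcal/mol, is smaller than that of partner A, 18.9 kcal/mol. The overall change from reactants to product is a reaction energy of -10.2 kcal/mol in free energy (low modes after Grimme, 1 M) between the separate, relaxed molecules of the two sides at ωB97M-V/def2-TZVP//B3LYP-D3(BJ)/def2-SVP in the gas phase. The climb to the saddle point is a barrier in free energy (low modes after Grimme, 1 M) above the separated molecules at ωB97M-V/def2-TZVP//B3LYP-D3(BJ)/def2-SVP in the gas phase that comes to 33.4 kcal/mol. Against this number, the blind forecast of 24.5 kcal/mol for the barrier in free energy (low modes after Grimme, 1 M) above the separated molecules at ωB97M-V/def2-TZVP//B3LYP-D3(BJ)/def2-SVP in the gas phase lies 8.9 kcal/mol under the calculated value.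

The remaining question is how far the bonds have changed at the saddle point. The dienophile double bond shows a C7-C8 bond order of 1.32 at the transition state, and the bond in the middle of partner A shows a C4-C6 bond order of 1.46. For the forming bonds, the bond order of C2-C7 at the transition state, 0.41, and that of C5-C8, 0.36, are about the same. In terms of progress, C2-C7 has covered 43% of the way to its product bond order at the transition state, and C5-C8 has covered 38% of the way to its product bond order. Over both bonds, the two forming bonds have made 41% of their change in bond order on average. The analysis of all six changing bonds yields a synchronicity of 0.94 at the transition state. Regarding the place of the saddle point on the path, the blind forecast that the transition state would be early does not hold: the saddle point is central.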